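Let us start with what is drawn on the board. The dipole is `COC(=O)[C:2](C#N)=[N+:3]=[N-:7]`: C2 carries a methyl ester group and a cyano group, and it is joined to N3, which is joined to the terminal N7. The partner is the alkyne `C[C:1]#[C:5]C#N`, with a methyl group on C1 and a cyano group on C5. In the product `COC(=O)[C@@:2]1(C#N)[N:3]=[N:7][C:1](C)=[C:5]1C#N` two new bonds appear: C2-C5 forms and N7-C1 forms, so a five-membered ring closes, the C1-C5 triple bond becomes a double bond, and C2 ends up with four single bonds.

What would one say from the structures alone? The forecaster reasoned that the carbon end of the dipole is its nucleophilic end and, mistakenly, that the cyano group makes the alkyne carbon next to it electrophilic, when the electrophilic one is really the far carbon, C1. It thought that the two acceptor groups on the dipole carbon weaken that nucleophilicity, and it judged that a single cyano group helps the alkyne only somewhat. The barrier was therefore expected to lie above that of a simple diazoalkane addition while staying accessible. For the reaction energy, the forecaster argued that trading a pi bond and the dipole for two sigma bonds and a conjugated ring should release a lot of energy. It expected somewhat less release than from a ring without a saturated carbon.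

Now we need energies, and one convention for them: what follows is electronic energy at ωB97M-V/def2-TZVP on geometries from B3LYP-D3(BJ)/def2-SVP in the gas phase wherever nothing else is named, with each barrier counted from the separated molecules. For the saddle point we then write a barrier in electronic energy above the separated molecules at ωB97M-V/def2-TZVP//B3LYP-D3(BJ)/def2-SVP in the gas phase that comes to 23.2 kcal/mol. On the height of the climb, the blind forecast of 19.0 kcal/mol for the barrier in electronic energy above the separated molecules at ωB97M-V/def2-TZVP//B3LYP-D3(BJ)/def2-SVP in the gas phase lies 4.2 kcal/mol under the calculated value. The blind forecast of -50.0 kcal/mol for the reaction energy in electronic energy between the separate, relaxed molecules of the two sides at ωB97M-V/def2-TZVP//B3LYP-D3(BJ)/def2-SVP in the gas phase lies 11.0 kcal/mol under the calculated value.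

Next we walk through the kinds of energy. Zero-point energy is the vibrational energy that a molecule keeps even in its lowest vibrational state. With it included, going from electronic energy to electronic energy with zero-point energy at B3LYP-D3(BJ)/def2-SVP in the gas phase moves the barrier, counted from the separated molecules, by 0.5 kcal/mol, which counts as about the same. For the thermal step after that, going from electronic energy to enthalpy at B3LYP-D3(BJ)/def2-SVP in the gas phase moves the barrier, counted from the separated molecules, by 0.2 kcal/mol, which counts as about the same. Then comes the free energy, where going from electronic energy to free energy (harmonic, 1 atm) at B3LYP-D3(BJ)/def2-SVP in the gas phase raises the barrier, counted from the separated molecules, by 12.0 kcal/mol. With the low modes treated differently, going from electronic energy to free energy (low modes after Grimme, 1 atm) at B3LYP-D3(BJ)/def2-SVP in the gas phase raises the barrier, counted from the separated molecules, by 13.0 kcal/mol. Changing the standard state leaves us with a barrier in free energy (harmonic, 1 M) above the separated molecules at ωB97M-V/def2-TZVP//B3LYP-D3(BJ)/def2-SVP in the gas phase that comes to 33.2 kcal/mol.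

Finally we keep the geometries and change the level: the barrier in electronic energy above the separated molecules in the gas phase, always with the saddle point and the minima on both sides as optimised at B3LYP-D3(BJ)/def2-SVP, comes to 18.6 kcal/mol at B3LYP-D3(BJ)/def2-SVP, 17.1 kcal/mol at B3LYP-D3(BJ)/6-31G(d), 25.7 kcal/mol at M06-2X/def2-TZVP, 23.0 kcal/mol at ωB97X-D/def2-SVP and 23.2 kcal/mol at ωB97M-V/def2-TZVP.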